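Notes to self on this step. The forecaster could see the structures, the bonds that change, the level and the medium, and it saw no number from the calculation. The step as drawn: `Cl[C:10]1=[C:4](Oc2ccccc2)[O:1][C:5](=[O:8])[C:9]1=[O:7]>>[O+:8]#[C-:5].Cl[C:10]([C:4](Oc1ccccc1)=[O:1])=[C:9]=[O:7]`. The step drawn here, read from left to right, is a loss of carbon monoxide from a furan-2,3-dione to an alpha-oxoketene.

Reading the drawing: the reactant is a five-membered ring. The chlorine stands on C10 and the phenoxy group on C4, while C5 carries O8 and C9 carries O7. O1-C5 and C5-C9 break and no new bond forms, so C5 leaves with O8 as carbon monoxide. In the drawn product, O1-C4 rises to a double bond, C10-C4 drops to a single bond, C9-C10 rises to a double bond and C5-O8 rises to a triple bond.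

The forecaster reasoned that breaking O1-C5 would make O1 an ordinary ester carbonyl oxygen on C4. It expected the phenoxy group to support that carbonyl by donating a lone pair. O1-C5 should therefore be the bond stretched furthest at the transition state. The forecaster thought that the bond between the two carbonyl carbons would be weak and would lag, so C5-C9 should be stretched less. The forecaster judged that this weak bond would lower the cost of the step. It reasoned that two ring bonds would still have to be largely broken, with only partial compensation from the forming carbonyl and ketene. The forecaster inferred its barrier from that balance. The forecaster concluded that much bond breaking would be done before the products were formed, and that the transition state would be central.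

Now the calculation. The saddle point is a true one, with a single imaginary frequency of 249i cm-1. The ring at the start has O1-C5 measuring 1.42 Å at the reactant end of the path and C5-C9 measuring 1.56 Å. Moving along the path, the optimised structure has O1-C5 measuring 2.16 Å at the transition state. The forecast of 2.02 Å for O1-C5 was 0.14 Å too short, which counts as a hit. For the other bond to C5 the same structure gives C5-C9 measuring 2.03 Å. The forecast of 1.72 Å for C5-C9 was 0.31 Å too short.

Next, how far the bonds have come. For this, by bond order is meant the Wiberg bond order in the IAO basis, by charge the IAO charge, at B3LYP-D3(BJ)/def2-SVP. The two breaking bonds appear as O1-C5 with a bond order of 0.19 at the transition state and C5-C9 with a bond order of 0.39. The rest of the frame has O1-C4 with a bond order of 1.58, C10-C4 with a bond order of 1.12 and C9-C10 with a bond order of 1.43. The two carbonyl groups have C5-O8 with a bond order of 2.43 and C9-O7 with a bond order of 1.93. O1-C5 stands at 81% of its change in bond order, and C5-C9 stands at 56% of its change in bond order. Averaging over the pair, the two breaking bonds have made 68% of their change in bond order on average. The blind forecast that the transition state would be central does not hold: this is a late transition state. Along the path the bonds change in one stage, and along the path O1-C5 changes before C5-C9. The motion at the saddle point is worth a note too: of the stretching of the two breaking bonds in the imaginary mode, C5-C9 makes up 77%.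

Last question: the energies. Unless something else is named, an energy here is a free energy (low modes after Grimme, 1 atm) at PBE0-D3(BJ)/def2-SVP on geometries from B3LYP-D3(BJ)/def2-SVP in the gas phase, and a barrier is counted from the minimum at the reactant end of the path. Between the two ends, the calculation puts a reaction energy in free energy (low modes after Grimme, 1 atm) between the minima at the two ends of the path at PBE0-D3(BJ)/def2-SVP//B3LYP-D3(BJ)/def2-SVP in the gas phase that comes to 12.8 kcal/mol. For the climb itself there is a barrier in free energy (low modes after Grimme, 1 atm) above the minimum at the reactant end of the path at PBE0-D3(BJ)/def2-SVP//B3LYP-D3(BJ)/def2-SVP in the gas phase that comes to 23.5 kcal/mol. The blind forecast of 32.0 kcal/mol for the barrier in free energy (low modes after Grimme, 1 atm) above the minimum at the reactant end of the path at PBE0-D3(BJ)/def2-SVP//B3LYP-D3(BJ)/def2-SVP in the gas phase was 8.5 kcal/mol too high. For steps of this kind the more reliable ωB97M-V/def2-TZVP puts the reaction energy about 15 kcal/mol lower than PBE0-D3(BJ)/def2-SVP does, which would make it about -2 kcal/mol in free energy for this step. For steps of this kind ωB97M-V/def2-TZVP puts the barrier about 7 kcal/mol lower than PBE0-D3(BJ)/def2-SVP does.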